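Which bonds have to be made and broken in this step: `CC[C:2]1=[C:5](Cl)[C:8](=[O:7])[C:6](=[O:1])[O:4]1>>CC[C:2]([C:5](Cl)=[C:8]=[O:7])=[O:4].[C-:6]#[O+:1]`?

The step drawn here, read from left to right, is a loss of carbon monoxide from a furan-2,3-dione to an alpha-oxoketene.

Two bonds break, O4-C6 and C6-C8, and what is made is extra bonding between atoms already joined. Now for what each molecule is. The reactant is a five-membered ring with one oxygen atom in it. Going round, O4 is bonded to C2, C2 to C5 by the ring's double bond, C5 to C8, C8 to C6, and C6 back to O4. C8 is a ketone carbon with O7 as its oxygen, and C6 is the carbonyl carbon of the ring ester with O1 as its carbonyl oxygen. C2 carries the ethyl group and C5 the chlorine atom. On the right stand two molecules. One is carbon monoxide, made of C6 and O1, with a formal negative charge on C6 and a formal positive charge on O1. The other is an open chain: the ethyl group on the ketone carbon C2, whose oxygen is O4, then C5 with its chlorine atom, then the ketene carbon C8 with O7. Within that chain, O4-C2 rises to a double bond, C5-C2 drops to a single bond, and C8-C5 rises to a double bond. C6-O1 rises to a triple bond.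

The comparison is of electronic energies in the gas phase; a reaction energy is the difference between the separate, relaxed molecules of the two sides; one set of geometries, optimised at B3LYP-D3(BJ)/def2-SVP, serves both levels. For this step the calculation gives a reaction energy of 21.9 kcal/mol at B3LYP/def2-SVP and of 24.9 kcal/mol at B3LYP-D3(BJ)/def2-SVP: the reaction energy shifts by +3.0 kcal/mol. Within the class, over 350 counted steps, the shift has a median of +3.0 kcal/mol, eight of ten from +2.6 kcal/mol to +3.2 kcal/mol; this step, one of those counted, lies inside that span. For a further step in this class, the reaction energy at B3LYP-D3(BJ)/def2-SVP is estimated as the one at B3LYP/def2-SVP plus 3.0 kcal/mol, with a margin of 0.4 kcal/mol, as far as that span reaches from the median; it is the shift's spread that the margin measures: how near either level comes to the true value is another matter. On this step 21.9 kcal/mol plus 3.0 kcal/mol gives 24.9 kcal/mol, which is the value computed at B3LYP-D3(BJ)/def2-SVP to the tenth.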